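`CO[c:6]1[cH:4][cH:9]o[cH:1]1.CC(=O)OC[CH:7]=[O:3]>>CO[C:6]1=[CH:4][C@@H:9]2O[C@H:1]1[C@H:7](COC(C)=O)[O:3]2`

`CO[c:6]1[cH:4][cH:9]o[cH:1]1.c1coc([CH:7]=[O:3])n1>>CO[C:6]1=[CH:4][C@H:9]2O[C@@H:1]1[C@@H:7](c1ncco1)[O:3]2`

One class holds both reactions shown: taken from left to right as drawn, either one is a hetero-Diels-Alder reaction of a diene with a heterodienophile.

The acetoxymethyl member and the oxazol-2-yl member start from the same furan, which carries a methoxy group on C6, and each pairs it with an aldehyde whose carbonyl carbon is C7 and whose carbonyl oxygen is O3. These two separate molecules make up the left-hand side of each reaction. The right-hand side of each is one bicyclic molecule, with the furan oxygen bridging C1 and C9.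

The right-hand side has two bonds that the left-hand side lacks: C1-C7 forms, and C9-O3 forms. Three double bonds of the left-hand side are gone: C1-C6 drops to a single bond, C4-C9 drops to a single bond, and C7-O3 drops to a single bond. C6-C4 rises to a double bond.

The one group that is changed sits on C7. In the acetoxymethyl member it is attached through its methylene carbon; in the oxazol-2-yl member it is attached through the ring carbon between the oxygen and the nitrogen of the oxazole. On the left-hand side, this group stands directly on the carbonyl carbon, an atom whose bonds change. On the right-hand side, it stands on the same atom, C7, which is now bonded to C1 and O3 by single bonds.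

Lower means further towards the negative; at 1.0 kcal/mol or less apart, two reaction energies are too close to call; neither the kind of energy nor the medium changes: each number is an electronic reaction energy in the gas phase; one definition serves both members: right-hand side less left-hand side, taken between the separate, relaxed molecules of the two sides; the same structures, those optimised at B3LYP-D3(BJ)/def2-SVP, are used at both levels.

Taken at B3LYP-D3(BJ)/def2-SVP, the reaction energy is -4.0 kcal/mol in the acetoxymethyl member's case and 0.1 kcal/mol in the oxazol-2-yl member's; the acetoxymethyl member's reaction energy is the lower of the two, by 4.1 kcal/mol.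

The acetoxymethyl member's reaction energy at B3LYP-D3(BJ)/def2-TZVP amounts to 1.5 kcal/mol, the oxazol-2-yl member's to 4.5 kcal/mol; the acetoxymethyl member's reaction energy is the lower of the two, by 3.0 kcal/mol.

The difference, the oxazol-2-yl member's reaction energy less the acetoxymethyl member's, is itself a reaction energy: that of a formal exchange, the oxazol-2-yl member's reaction run forwards and the acetoxymethyl member's run backwards.

The shifts from B3LYP-D3(BJ)/def2-SVP to B3LYP-D3(BJ)/def2-TZVP are +5.5 kcal/mol (the acetoxymethyl member) and +4.4 kcal/mol (the oxazol-2-yl member); the difference between the two changes by 1.1 kcal/mol, from +4.1 kcal/mol to +3.0 kcal/mol.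

For 1,499 counted pairs from 1,358 reactions of the class, one reaction energy shifts by 7.2 kcal/mol and a pair's difference by 0.5 kcal/mol (median sizes); in eight pairs out of ten the difference changes by 1.1 kcal/mol at most; 1,075 pairs can be ranked at B3LYP-D3(BJ)/def2-SVP, and at B3LYP-D3(BJ)/def2-TZVP the ranking is unchanged in 990, reversed in 3 and lost, as too close, in 82; this pair is one of the pairs counted for the class.

If a further pair from the class is to be judged, the difference at B3LYP-D3(BJ)/def2-SVP is kept as the estimate at B3LYP-D3(BJ)/def2-TZVP, with 1.1 kcal/mol either way covering eight cases out of ten; in 990 of the 1,075 ranked pairs the lower member stays the same; a difference changes by 0.5 kcal/mol in the median, a reaction energy on its own shifts by 7.2 kcal/mol: at least twice as much; the accuracy of either level is not what these counts test.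

This pair: a change of 1.1 kcal/mol in the difference, within the 1.1 kcal/mol that covers eight pairs in ten; and the acetoxymethyl member keeps the lower reaction energy from B3LYP-D3(BJ)/def2-SVP to B3LYP-D3(BJ)/def2-TZVP.

How often such an estimate holds was counted on some computed cases of the class; for further cases it may hold less often.

On the same geometries the more reliable ωB97M-V/def2-TZVP gives reaction energies of -7.1 kcal/mol for the acetoxymethyl member and -5.7 kcal/mol for the oxazol-2-yl member. In electronic energy each step is therefore downhill, not uphill.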